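The problem as it is set. Take the rearrangement `[H]/N=[C:3](\C)[C:4](C)(OC)/[CH:1]=[N:6]/[H]>>[H]/N=[C:3](\C)[NH:6]/[CH:1]=[C:4](\C)OC`, a single step from one molecule to one molecule. How high is the barrier, and which of the two bonds that form and break is further along at the transition state? The convention for the answer: unless something else is named, an energy here is an electronic energy at B3LYP-D3/TZVP in the gas phase, and a barrier is counted from the reactant as the data set optimised it on its own. The energies are the RGD1 data set's own, at B3LYP-D3/TZVP; the set assigned the saddle point to this reaction with a trained classifier and reports no path followed from it at a DFT level; bond orders and charges are ours, at B3LYP-D3(BJ)/def2-SVP on the data set's geometries.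

What has to be known before anything else is which bonds change, and the drawn structures say that much. In the reactant, C4 is a carbon with four substituents: a methyl group, a methoxy group, the aldimine carbon C1 and the imine carbon C3. In the product, C3 is attached to N6. So N6-C3 forms and C4-C3 breaks. The double bond drawn between N6 and C1 in the reactant is drawn between C1 and C4 in the product: N6-C1 drops to a single bond and C4-C1 rises to a double bond. The reacting atoms C3, C4, C1 and N6 make a ring of four atoms at the transition state.

What would one expect for the height of the barrier? The forecaster reasoned that a carbon group shifting over such a four-atom arrangement would normally be costly. It reasoned that C3 carries its own imine double bond, and that the lone pair on N6 could feed electrons to it, much as an acyl group shifts from carbon to nitrogen. The methoxy group on C4 was expected to help loosen the bond to C3. The forecaster concluded that these aids should bring the cost down, but that a carbon-carbon bond would have to be given up in one step.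

For this case the calculation gives a barrier in electronic energy at B3LYP-D3/TZVP in the gas phase (above the reactant as the data set optimised it on its own) that comes to 61.4 kcal/mol. On the barrier: the blind forecast of 33.0 kcal/mol for the barrier in electronic energy at B3LYP-D3/TZVP in the gas phase (above the reactant as the data set optimised it on its own) lies 28.4 kcal/mol under the calculated value.

What does the other side of the saddle point look like in energy? The calculation gives a -7.1 kcal/mol reaction energy in electronic energy at B3LYP-D3/TZVP in the gas phase (between the molecules of the two sides, each as the data set optimised it on its own). For the way back it gives a 68.5 kcal/mol reverse barrier in electronic energy at B3LYP-D3/TZVP in the gas phase (above the product as the data set optimised it on its own).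

How far apart are the atoms at the saddle point? The forecaster pictured the breaking bond as long and the new bond as partly made. It expected the nitrogen to reach the imidoyl carbon early.

The calculated geometry has N6-C3 at 1.57 Å and C4-C3 at 1.85 Å at the transition state. On the forming bond: the forecast of 2.00 Å for N6-C3 is 0.43 Å longer than the calculated value. On the breaking bond: the forecast of 2.15 Å for C4-C3 is 0.30 Å longer than the calculated value.

Distances alone do not say how far a bond has changed, and a measure is needed: charges are IAO charges and bond orders are Wiberg bond orders in the IAO basis, at B3LYP-D3(BJ)/def2-SVP on the data set's geometries. The saddle point shows N6-C3 with a bond order of 0.76 at the transition state and C4-C3 with a bond order of 0.59. On each bond's share of its change: N6-C3 has made 69% of its change in bond order, and C4-C3 has made 37% of its change in bond order. The two bonds of the frame show C4-C1 with a bond order of 1.11 and N6-C1 with a bond order of 1.64. On the comparison that was asked for: at the transition state, N6-C3 is further along than C4-C3. On where the saddle point stands between the two sides: this is a central transition state.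

In short: a barrier of 61.4 kcal/mol in electronic energy at B3LYP-D3/TZVP in the gas phase (above the reactant as the data set optimised it on its own); N6-C3 further along than C4-C3 at the transition state.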